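The bonds to be made in `c1ccc([N-:8][N+:1]#[CH:5])cc1.c1coc([CH:6]=[O:9])n1>>c1ccc([N:8]2[N:1]=[CH:5][O:9][C@@H:6]2c2ncco2)cc1` are C5-O9 and N8-C6; C5-N1 drops to a double bond and O9-C6 drops to a single bond. As drawn, from left to right, this step is a 1,3-dipolar cycloaddition of a nitrile imine to a carbonyl group.

The nitrile imine is `[CH:5]#[N+:1][N-:8]c1ccccc1`. Its chain of three atoms runs C5, N1, N8. C5 is a terminal carbon that carries one hydrogen and is triply bonded to N1. N1 bears the formal positive charge, and N8 bears the formal negative charge and the phenyl group. The carbonyl partner is the aldehyde `[O:9]=[CH:6]c1ncco1`. Its carbonyl carbon C6 carries one hydrogen and an oxazole ring, and O9 is the carbonyl oxygen. That ring has five members, among them one oxygen and one nitrogen, and C6 is attached to the ring carbon that stands between those two heteroatoms. So the two ends of the chain differ as drawn: one is a carbon with a hydrogen, the other a nitrogen with an aryl ring. The two atoms of the carbonyl group differ as well: one is an oxygen with no further substituent, the other a carbon with a heteroaromatic ring.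

The pairing of these ends can be read from the product `[CH:5]1=[N:1][N:8](c2ccccc2)[C@@H:6](c2ncco2)[O:9]1`: C5 is bonded to O9, and N8 is bonded to C6. The new ring has five members, in the order C5, N1, N8, C6, O9. In it, C5 keeps its hydrogen and is doubly bonded to N1. N1-N8 is drawn as a single bond on both sides of the arrow. N8 keeps the phenyl group. C6 now has four different neighbours, namely its hydrogen, O9, N8 and the oxazole ring, and it is drawn as a stereocentre of one configuration. The product is drawn with no formal charges. All atoms of both reactants stand in the product, and no group leaves. Every bond that changes lies among C5, N1, N8, C6 and O9, and the phenyl and oxazole rings stay as drawn. At the saddle point these atoms form a ring of five atoms. How far along its path, then, does the saddle point of this step lie?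

At B3LYP-D3(BJ)/def2-SVP in the gas phase: electronic energies, counted from the complex of the two partners; a bond's progress is the share made of its change in Wiberg bond order between the path's two ends. 8.9 kcal/mol up to the saddle point, -41.4 kcal/mol from end to end of the path. The saddle point in numbers: C5-O9 2.00 Å (bond order 0.30) and N8-C6 2.32 Å (bond order 0.24). The 54 steps of its class, computed alike, have a median of 26% for how far the two forming bonds have come at the saddle point, and eight of ten lie between 25% and 29%; here it is 26% on the mean: this step lies at that median. Halved at the median of their reaction energies, -42.9 kcal/mol, these steps show a median of 26% at the saddle points of the more downhill half and of 27% in the other half: within a point of each other: in this class the two halves do not part; this step is of the less downhill half. Its class beside two others computed alike, in the order of their median reaction energies; each gives that median and the median of how far the bonds have come at the saddle points: this step's class, 54 steps: -42.9 kcal/mol, 26%; a 1,3-dipolar cycloaddition of a nitrile oxide to an imine, 35 steps: -33.2 kcal/mol, 24%; a [3,3]-sigmatropic shift of an allylic azide (Winstein rearrangement), 47 steps: +3.7 kcal/mol, 53%. A next step of this step's class has 3 points to allow for around the class's median: eight of ten or more of its steps keep within that.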